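The reacting atoms and the groups on them can be read from the labelled reaction `c1cc(C[C:6]#[CH:5])co1.C[S:8][OH:2]>>C[S@:8]([C:6](Cc1ccoc1)=[CH2:5])=[O:2]`. As drawn, from left to right, this step is a syn addition of a sulfenic acid to an alkyne over five centres, giving the vinyl sulfoxide. The molecule `[CH:5]#[C:6]Cc1ccoc1` is a terminal alkyne: C5 carries one hydrogen, and C6 carries a methylene group that links the alkyne to a furan ring. In this five-membered ring, one ring carbon stands between the oxygen and the carbon bearing the methylene group. Its partner `C[S:8][OH:2]` is methanesulfenic acid, in which S8 carries a methyl group and O2, and O2 carries H2. The product `[CH2:5]=[C:6](Cc1ccoc1)[S@@:8](C)=[O:2]` is the vinyl sulfoxide, with S8 bonded to the methyl group, to O2 and to C6. On the product side, C5-H2 and C6-S8 are new bonds and O2-H2 is gone: H2 passes from O2 to C5. C5-C6, a triple bond in the alkyne, is drawn as a double bond in the product. C5 is now a terminal carbon with two hydrogens, while C6 carries S8 and the methylene group. The sulfur-oxygen bond, single in the acid, is drawn double in the product, and the sulfur atom is drawn with a defined configuration. Reaction energies are differences between the separate, relaxed molecules of the two sides; all energies are electronic energies in the gas phase; the two levels differ in how the energy is computed, not in the structures: the geometries are those of B3LYP-D3(BJ)/def2-SVP. For this step the calculation gives a reaction energy of -20.0 kcal/mol at B3LYP/def2-SVP and of -28.9 kcal/mol at B3LYP-D3(BJ)/def2-SVP; the shift is -8.9 kcal/mol. In this class, with 289 steps counted, the same change of level shifts the reaction energy by -7.2 kcal/mol in the median, by -9.7 kcal/mol to -5.6 kcal/mol in eight of ten; among those counted, this step lies inside that span. With a further step of this class in hand, take 7.2 kcal/mol off the value at B3LYP/def2-SVP, and the result estimates that step's reaction energy at B3LYP-D3(BJ)/def2-SVP, with a margin of 2.5 kcal/mol, that span's farthest reach from its median; such a margin covers the move from one level to the other and says nothing of the error left at the second. Applied to this step, the rule turns -20.0 kcal/mol into -27.2 kcal/mol (less 7.2 kcal/mol); the calculation at B3LYP-D3(BJ)/def2-SVP has -28.9 kcal/mol; the difference, 1.7 kcal/mol, is inside the margin.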